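`C/[C:6](O)=[N+:8](\[O-:4])[CH2:5]C`

Question: for the shift of the ethyl carbon C5 from N8 to C6 in `C[CH2:5]/[N+:8]([O-:4])=[C:6](/C)O`, which gives `CCC(C)(O)N=O`, what would somebody forecast from the structures alone, and what does the calculation give item by item?

The forecaster could see the two drawn structures, the list of bonds that change, and the method to be used. No computed energy, length or bond order was open to it. The drawings say this much. In the reactant N8 carries a formal positive charge and the oxide oxygen O4 a formal negative one. N8 is bonded to the methylene carbon C5 of an ethyl group and doubly bonded to C6. C6 bears a hydroxy group and a methyl group. In the step C6-C5 forms and C5-N8 breaks. As drawn, N8-O4 rises to a double bond, and C6-N8 drops to a single bond. The product has no formal charges. C5, N8 and C6 make up a ring of three atoms at the transition state, and O4 stands outside that ring.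

The forecaster pictured C5 bridging C6 and N8, partly bonded to both. It reasoned that a primary carbon is a poor migrating group, since it could not stabilise the positive charge that was thought to build on it while it bridges. It thought that the hydroxy group on C6 would feed electron density into the carbon-nitrogen double bond and would blunt the electrophilic character of C6. Both points should push the barrier upward, in the forecaster's view. The forecaster judged that the loss of charge separation would help the reaction along but would do little for the barrier of an alkyl shift through three centres. For the geometry it expected the breaking bond to be stretched yet still substantially intact. The forming bond was expected to be the longer of the two, since the forecaster assumed that carbon-carbon distances at bridged points exceed carbon-nitrogen ones. It expected both bonds to be changed to comparable degrees, so the transition state should lie midway between the two ends.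

Now the calculation, beginning with the geometry. The breaking bond starts with C5-N8 at 1.49 Å at the reactant end of the path. The optimised saddle point has C5-N8 at 1.96 Å at the transition state. The forecast of 1.95 Å for C5-N8 came out 0.01 Å too short, which counts as a hit. The new bond appears there as C6-C5 at 2.23 Å. For this distance, the forecast of 2.15 Å for C6-C5 came out 0.08 Å too short, which counts as a hit. The path ends with C6-C5 at 1.53 Å at the product end of the path.

The height of the saddle point comes next, and it needs a convention: the level is M06-2X/def2-TZVP//B3LYP-D3(BJ)/def2-SVP in the gas phase and the energies are given in electronic energy, unless something else is named; a barrier is counted from the minimum at the reactant end of the path. The climb comes out as a barrier of 45.1 kcal/mol in electronic energy above the minimum at the reactant end of the path at M06-2X/def2-TZVP//B3LYP-D3(BJ)/def2-SVP in the gas phase. The blind forecast of 41.0 kcal/mol for the barrier in electronic energy above the minimum at the reactant end of the path at M06-2X/def2-TZVP//B3LYP-D3(BJ)/def2-SVP in the gas phase came out 4.1 kcal/mol too low. Across the whole step the calculation finds a reaction energy in electronic energy between the minima at the two ends of the path at M06-2X/def2-TZVP//B3LYP-D3(BJ)/def2-SVP in the gas phase that comes to -2.1 kcal/mol.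

What remains is how far the bonds have come at the saddle point. A word on the measure: bond orders are Wiberg bond orders in the IAO basis and charges are IAO charges, at B3LYP-D3(BJ)/def2-SVP. For the new bond, C6-C5 has made 29% of its change in bond order at the transition state. For the bond to nitrogen, C5-N8 has made 55% of its change in bond order. By this measure the two bonds have changed less evenly than the forecaster expected, with the breaking bond ahead. Over the pair, the two forming and breaking bonds have made 42% of their change in bond order on average. On the place of the saddle point along the path, the blind forecast that the transition state would be central holds: the saddle point is central.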